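What path does the reaction `N=[C:6]=[CH2:9].OC[CH2:4][NH2:7]>>[H]/N=[CH:6]/[CH3:9].[H]/[N:7]=[CH:4]/CO` follow, and how high is its barrier?

In `[NH2:7][CH2:4]CO`, C4 carries a hydroxymethyl group, the hydrogen H4 and the amino nitrogen N7, and N7 carries H7. In `[CH2:9]=[C:6]=N`, the central carbon C6 stands between a terminal nitrogen and the methylene end C9. H4 passes from C4 to C6 and H7 passes from N7 to C9: C6-H4 and C9-H7 form, while C4-H4 and N7-H7 break. C4-N7 rises to a double bond and C9-C6 drops to a single bond, so both products are imines. The reacting atoms C4, H4, C6, C9, H7 and N7 form a ring of six atoms at the transition state.

The forecaster reasoned that the amino group on C4 would make H4 hydridic. It reasoned that H7 on nitrogen would be protic. The forecaster thought that C6 would be the electrophilic site and that C9 would carry the nucleophilic character. The forecaster concluded that C4-H4 would change first and that N7-H7 would change second. The forecaster argued that the lone pair of the ketenimine would stabilize the developing partial charge and that the path would run in one stage without a hidden intermediate. The forecaster judged that the reorganization of several bonds at once would raise the barrier, and that the reactivity of the cumulated bonds and the hydridic hydrogen would soften it. It reasoned that a roughly thermoneutral or mildly exothermic reaction would place the transition state near the middle.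

Two conventions apply from here on. Energies are given in electronic energy at B3LYP-D3(BJ)/def2-SVP in the gas phase, unless something else is named, and a barrier is counted from the complex of the two partners. Throughout, by bond order is meant the Wiberg bond order in the IAO basis.

Take C6-H4 and C9-H7, the two bonds that form. 3% into the stretch of the path in which the bonds change, the electronic energy at B3LYP-D3(BJ)/def2-SVP in the gas phase stands at 22.3 kcal/mol above the complex of the two partners; C6-H4 is 1.88 Å long (bond order 0.06), C9-H7 is 1.89 Å long (0.06), C4-H4 is 1.11 Å long (0.88), N7-H7 is 1.04 Å long (0.86).

Where does the transition state lie? The transition state comes at 47% of the stretch of the path in which the bonds change. The blind forecast that the transition state would be central holds: judged by how far the bond changes have come, the transition state is central.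

In the calculation, the climb to the transition state comes out as a 46.0 kcal/mol barrier in electronic energy above the complex of the two partners at B3LYP-D3(BJ)/def2-SVP in the gas phase. Beside it stands a 54.3 kcal/mol barrier in electronic energy above the complex of the two partners at ωB97M-V/def2-TZVP//B3LYP-D3(BJ)/def2-SVP in the gas phase. The blind forecast of 27.0 kcal/mol for the barrier in electronic energy above the complex of the two partners at B3LYP-D3(BJ)/def2-SVP in the gas phase was 19.0 kcal/mol too low.

How do C4-H4 and N7-H7 compare along the path? C4-H4 reaches half of its change at 48% of the stretch of the path in which the bonds change, and N7-H7 reaches half of its change at 50% of that stretch. The blind forecast that C4-H4 would change before N7-H7 along the path stays open: the calculation does not settle it. The forecast that the path would run in one stage holds: the path runs in one stage.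

Now C4-H4 and N7-H7, the two bonds that break. 98% into the stretch of the path in which the bonds change, the electronic energy at B3LYP-D3(BJ)/def2-SVP in the gas phase stands at 13.1 kcal/mol above the complex of the two partners; C6-H4 is 1.10 Å long (bond order 0.87), C9-H7 is 1.11 Å long (0.89), C4-H4 is 1.75 Å long (0.07), N7-H7 is 1.86 Å long (0.06). The point at 98% of that stretch is not the path's end: its energy stands 28.1 kcal/mol above the minimum at the product end of the path. The step has a -15.0 kcal/mol reaction energy in electronic energy between the minima at the two ends of the path at B3LYP-D3(BJ)/def2-SVP in the gas phase.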